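Let us stand at the board and read the two reactants as drawn, `CC(=O)N[CH2:6][CH2:2][Se@@:4](C)=[O:7]` and `C[Se@@:4](=[O:7])[CH2:2][CH2:6]c1cccc(Cl)c1`. In each of them Se4 carries a methyl group, a double bond to O7 and the carbon C2, and C2 is joined to C6, which bears H6. Only the group on C6 differs: the nitrogen of an acetamido group in the acetamido member, a ring carbon of a 3-chlorophenyl group in the 3-chlorophenyl member.

The arrows tell us what must happen: `CC(=O)N[CH2:6][CH2:2][Se@@:4](C)=[O:7]>>CC(=O)N[CH:6]=[CH2:2].C[Se:4][OH:7]` and `C[Se@@:4](=[O:7])[CH2:2][CH2:6]c1cccc(Cl)c1>>C[Se:4][OH:7].Clc1cccc([CH:6]=[CH2:2])c1`. H6-O7 forms, H6-C6 breaks, C2-Se4 breaks, Se4-O7 drops to a single bond, and C6-C2 rises to a double bond. The change sits right on a reacting atom: C6 gives up H6 and ends in the double bond to C2.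

What should that do to the barrier? From the structures alone, one would expect C6 to pick up negative charge as H6 leaves. The forecaster reasoned that the ring would spread that charge and would conjugate with the forming double bond. The forecaster thought the meta chlorine would add an inductive pull on H6. The forecaster argued that the lone pair on the acetamido nitrogen would repel that charge. It reasoned that the amide hydrogen could bind O7 in the reactant and would lose that contact at the transition state. The forecaster concluded that the 3-chlorophenyl member would have the lower barrier and put a figure on the gap.

The level is ωB97M-V/def2-TZVP//B3LYP-D3(BJ)/def2-SVP in the gas phase and the energies are given in electronic energy, unless something else is named; a barrier is counted from the reactant at its lowest located minimum. The blind forecast that the 3-chlorophenyl member would have the lower barrier holds: the barrier in electronic energy above the reactant at its lowest located minimum at ωB97M-V/def2-TZVP//B3LYP-D3(BJ)/def2-SVP in the gas phase for the 3-chlorophenyl member, 24.7 kcal/mol, is lower than that for the acetamido member, 30.0 kcal/mol. On the size of the gap, the blind forecast of 3.0 kcal/mol for the gap by which the 3-chlorophenyl member would lie below the other, both barriers taken in electronic energy above the reactant at its lowest located minimum at ωB97M-V/def2-TZVP//B3LYP-D3(BJ)/def2-SVP in the gas phase, came out 2.3 kcal/mol too small. Between the two members, the barrier in electronic energy above the reactant at its lowest located minimum at ωB97M-V/def2-TZVP//B3LYP-D3(BJ)/def2-SVP in the gas phase of the 3-chlorophenyl member lies 5.3 kcal/mol below that of the acetamido member. Another pair of barriers belongs on the board: the barrier in electronic energy above the reactant at its lowest located minimum at B3LYP-D3(BJ)/def2-SVP in the gas phase for the 3-chlorophenyl member, 18.3 kcal/mol, is lower than that for the acetamido member, 22.0 kcal/mol.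

Now we look at each transition state. By bond order is meant the Wiberg bond order in the IAO basis, by charge the IAO charge, at B3LYP-D3(BJ)/def2-SVP. We go to C6, where the change sits, and to the two bonds at H6. The two members are about the same in the H6-O7 distance, the H6-C6 distance, the charge on H6, the charge on C2 and the charge on O7, all at the transition state. Within each member, H6-C6 and H6-O7 are about equally far along at the transition state of the acetamido member, and at the transition state of the 3-chlorophenyl member, H6-C6 and H6-O7 are about equally far along. The transition state is central in both members.

Then we ask about C2-Se4, the bond from the methylene end to selenium. C2-Se4 at the transition state of the acetamido member, 2.46 Å, is longer than that bond at the transition state of the 3-chlorophenyl member, 2.37 Å. Where does each step end? The reaction energy in electronic energy between the separate, relaxed molecules of the two sides at ωB97M-V/def2-TZVP//B3LYP-D3(BJ)/def2-SVP in the gas phase for the acetamido member, 0.6 kcal/mol, is lower than that for the 3-chlorophenyl member, 2.1 kcal/mol.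

We still have the carbon that carries the group, and then selenium, to read for charge. The charge on C6 at the transition state of the acetamido member, -0.19 e, is more positive than that at the transition state of the 3-chlorophenyl member, -0.29 e. The charge on Se4 at the transition state of the acetamido member, 0.73 e, is more negative than that at the transition state of the 3-chlorophenyl member, 0.77 e.

Does the charge on Se4 at the transition state go along with the barrier here?

In this pair the lower barrier in electronic energy above the reactant at its lowest located minimum at ωB97M-V/def2-TZVP//B3LYP-D3(BJ)/def2-SVP in the gas phase goes with the more positive charge on Se4 at the transition state.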